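Notes to self on this one. Start at the reactant end of the path, with every bond still as drawn: `O=[S@:2]1[CH2:1][C:3](c2ccc(Cl)cc2)=[CH:4][CH2:8][O:9]1>>O=[S:2]=[O:9].Clc1ccc([C:3](=[CH2:1])[CH:4]=[CH2:8])cc1`. As drawn, from left to right, this step is a retro-hetero-Diels-Alder loss of sulfur dioxide from a sultine to a diene.

Walk round the reactant `O=[S@:2]1[CH2:1][C:3](c2ccc(Cl)cc2)=[CH:4][CH2:8][O:9]1`: S2 is bonded to C1, C1 to C3, C3 to C4 by the one double bond of the ring, C4 to C8, C8 to O9, and O9 back to S2. That closes a ring of six atoms: one sulfur, one oxygen, four carbons.

Now what sits on each reacting atom, as drawn. S2 carries a second oxygen, unlabelled, joined by a double bond and outside the ring, and S2 is drawn with a defined configuration. C1 is a methylene between S2 and C3. C3 has no hydrogen and bears a para-chlorophenyl group. C4 carries one hydrogen. C8 is a methylene between C4 and O9. O9 has nothing beyond its two ring bonds. The chlorophenyl group is the one substituent on the chain C1, C3, C4, C8, and it stands on an inner carbon of that chain.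

Next, the bonds. Two bonds break, C1-S2 and C8-O9, both of them ring bonds, each joining a methylene carbon to a ring heteroatom. No bond forms between atoms that start apart. The other changes are changes of order along what remains. C1-C3 rises to a double bond. C4-C8 rises to a double bond. C3-C4 drops to a single bond. O9-S2 rises to a double bond. All of this belongs to the same step, and the one ring comes apart into two molecules.

One product is sulfur dioxide, `O=[S:2]=[O:9]`, made up of S2, O9 and the unlabelled oxygen. The other is the diene `[CH2:8]=[CH:4][C:3](=[CH2:1])c1ccc(Cl)cc1`, with the chain C1, C3, C4, C8: C1 and C8 are now its methylene ends, C3 still bears the chlorophenyl group and C4 still bears its hydrogen. No bond inside the chlorophenyl group changes as drawn. At the saddle point the reacting atoms C1, S2, O9, C8, C4 and C3 form a ring of six atoms, and the shape is exo.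

How far a bond has come means the share that it has made of its change in Wiberg bond order between the path's two ends; energies are electronic, at B3LYP-D3(BJ)/def2-SVP, in the gas phase, counted from the minimum at the reactant end of the path. This step's barrier is 18.0 kcal/mol and its reaction energy +6.8 kcal/mol. The saddle point in numbers: C1-S2 2.26 Å (bond order 0.44) and C8-O9 2.00 Å (bond order 0.37). 54%: so far, on the mean, the two breaking bonds have come at the saddle point; over 85 steps of the class, computed alike, the median is 55%, and the middle eight tenths run from 52% to 57%: this step lies inside that span. Cut in two at their median reaction energy, +7.3 kcal/mol, these steps part so: the less uphill half has its saddle points at a median of 54%, the other half at 57%: in this class the bonds have come less far at the saddle points of the less uphill steps; this step is of the less uphill half. Three classes, computed alike and ordered by their median reaction energies, each with that median and, behind it, the median of how far the bonds have come at its saddle points: a 1,3-dipolar cycloaddition of a nitrile ylide to an alkene, 168 steps: -61.8 kcal/mol, 23%; a four-electron ring opening of a 2H-oxete, 216 steps: -27.6 kcal/mol, 48%; this step's class, 85 steps: +7.3 kcal/mol, 55%. Eight of ten or more of the steps of this step's class keep within 3 points of its median; allow for as much on a next step of the class; less far the less uphill that next step is. At the more reliable ωB97M-V/def2-TZVP the median reaction energy for the 1,3-dipolar cycloaddition of a nitrile ylide to an alkene would be about -70 kcal/mol in place of -61.8 kcal/mol.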